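Look at the bonds that have to change in this step: `S(c1[c:2]c(nc(NC(=O)NS(=O)(c2sc(CCOC)c(c2)C)=O)c1)N(C(NC)=O)C[CH:4]=[CH2:1])C>>O(C)CCc1sc(S(=O)(NC(Nc2cc([c:2]3[C@@H:4]([CH2:1])CN(c3n2)C(=O)NC)SC)=O)=O)cc1C`. One bond has to form, C4-C2, and none is drawn as breaking. C1-C4 drops to a single bond. What happens here is an attack of an aryl radical on an allyl group that makes a five-membered ring.

What sits on and next to the reacting atoms? C2 is the radical carbon of the pyridine ring. One of its neighbours in the ring carries the methylthio group; the other carries the urea nitrogen that holds the allyl group. C4 is the inner alkene carbon, bonded to the methylene of that allyl group, and C1 is the terminal carbon. The second urea group, with its sulfonyl-linked thiophene, sits on the ring carbon next to the ring nitrogen. In the product, C1 is a methylene end carrying the radical.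

So you have two geometric questions. How far apart are C4 and C2 at the transition state, and what does C1-C4 look like there? The optimised structure shows C4-C2 at 2.30 Å at the saddle point, alongside a C1-C4 distance of 1.35 Å in the transition structure. And in the reactant? There you find C1-C4 of length 1.32 Å at the path's start. What about the product? It shows C4-C2 measuring 1.52 Å at the path's product end, alongside a C1-C4 distance of 1.49 Å in the path's last minimum.

Now for the energies: gas-phase electronic energy is meant, counted from the starting minimum. The source of both geometries and energies is OrbMol v2, which is a neural network potential. How high is the climb? This step has a 4.6 kcal/mol barrier. And where does it leave you? For the whole step, the calculation finds a reaction energy that comes to -31.2 kcal/mol from one end of the path to the other. One initial conformer underlies the barrier. The potential was trained to match ωB97M-V in def2-TZVPD.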